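The question is how the two new bonds of this step form along the path, and how high the barrier is.

In the reaction `O=c1o[cH:8][c:6](C(F)(F)F)[cH:2][cH:4]1.COB(OC)[C:1]#[CH:9]>>COB(OC)[C:1]1=[CH:9][C@@H:8]2OC(=O)[C@H:4]1[CH:2]=[C:6]2C(F)(F)F`, C8 stands next to the ring oxygen of the six-membered lactone ring, C4 stands next to the carbonyl carbon, and C6 carries the trifluoromethyl group. On the triple bond of the other partner, C1 carries the boron with its two methoxy groups, while C9 carries a hydrogen. Two bonds form, C4-C1 and C8-C9. As drawn, C2-C6 rises to a double bond, C1-C9 drops from a triple to a double bond, and C4-C2 and C6-C8 each drop to a single bond.

As drawn, from left to right, this step is a Diels-Alder reaction of a 2-pyrone with an alkyne.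

The forecaster reasoned that nothing should stabilise an intermediate enough to interrupt the path, so it expected a single stage. The forecaster mistakenly argued that the lone pair of the ring oxygen would push density toward C8, and it wrongly judged that C4 would be the poorer terminus; in fact that lone pair enriches C6 and C4, and C8 is the electron-poorer terminus. The forecaster thought that boron would place the larger acceptor lobe on C9, so it expected C8-C9 to change before C4-C1. The forecaster reasoned that the height should be set by two costs: the pyrone would lose its ring stabilisation, and two electron-poor partners would match imperfectly. The forecaster expected a strongly exothermic step with a costly distortion of the diene, so it reasoned that the transition state should sit centrally on the path.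

The level is B3LYP-D3(BJ)/def2-SVP in the gas phase and the energies are given in electronic energy, unless something else is named; a barrier is counted from the complex of the two partners. The bond orders are of Wiberg's kind, in the IAO basis and the charges are IAO charges.

How many stages does the path have? The blind forecast that the path would run in one stage holds: the path has a single stage.

Where does the transition state lie? The transition state lies at 35% of the stretch of the path in which the bonds change. Looking at C4-C1 and C8-C9 there, at 35% of the stretch of the path in which the bonds change the electronic energy at B3LYP-D3(BJ)/def2-SVP in the gas phase is 22.7 kcal/mol above the complex of the two partners, with C4-C1 at 2.53 Å (bond order 0.23), C8-C9 at 1.99 Å (0.46). At the transition state, C4-C1 is less advanced than C8-C9.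

How high is the barrier? The calculation yields a barrier in electronic energy above the complex of the two partners at ωB97M-V/def2-TZVP//B3LYP-D3(BJ)/def2-SVP in the gas phase that comes to 26.0 kcal/mol. The path itself carries a barrier in electronic energy above the complex of the two partners at B3LYP-D3(BJ)/def2-SVP in the gas phase that comes to 22.7 kcal/mol. The blind forecast of 23.0 kcal/mol for the barrier in electronic energy above the complex of the two partners at B3LYP-D3(BJ)/def2-SVP in the gas phase came out 0.3 kcal/mol too high, which counts as a hit.

As to the place of this saddle point on the path, the blind forecast that the transition state would be central does not hold: judged by how far the bond changes have come at the transition state, 35% on average (under 40% early, over 60% late), the transition state is early; the per cent of the stretch says where it lies on the way, which is another measure.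

Do the two new bonds change together or one after the other? The blind forecast that C8-C9 would change before C4-C1 along the path holds: along the path C8-C9 changes before C4-C1. C8-C9 reaches half of its change at 37% of the stretch of the path in which the bonds change; C4-C1 reaches half of its change at 58% of that stretch.

Turning again to C4-C1 and C8-C9, at 96% of the stretch of the path in which the bonds change the electronic energy at B3LYP-D3(BJ)/def2-SVP in the gas phase is 11.9 kcal/mol below the complex of the two partners, with C4-C1 at 1.67 Å (bond order 0.86), C8-C9 at 1.54 Å (0.96).

The point at 96% of that stretch is not the path's end: its energy stands 13.2 kcal/mol above the minimum at the product end of the path. The step comes with a reaction energy in electronic energy between the minima at the two ends of the path at B3LYP-D3(BJ)/def2-SVP in the gas phase that comes to -25.1 kcal/mol.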